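Which bonds have to be made and broken between the labelled atoms of `C/[C:4]([N:3]=[N+:9]=[N-:2])=[N:5]\c1ccccc1Cl>>C[c:4]1[n:3][n:9][n:2][n:5]1-c1ccccc1Cl`? The step drawn here, read from left to right, is an azide-tetrazole ring closure. One bond has to be made, N5-N2, and none has to be broken outright. Where do those two atoms sit? Take the reactant, `C/[C:4]([N:3]=[N+:9]=[N-:2])=[N:5]\c1ccccc1Cl`, and read it from the methyl group. That methyl group stands on C4, and C4 has two further neighbours: N3 through a single bond and N5 through a double bond. What does N5 bear? You find an ortho-chlorophenyl group there, a benzene ring joined through one of its carbons, with chlorine on the ring carbon next door. And what hangs on C4 through N3? The azide chain runs N3, N9, N2, with double bonds drawn along it, a formal plus charge on N9 and a formal minus charge on N2. N2 is the end of that chain, and it bears nothing else.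

Now follow the electrons' bookkeeping as the structures draw it. N5-N2 forms, joining the end of the chain to the nitrogen that carries the aryl group. C4-N3 rises to a double bond. N5-C4 drops to a single bond, and so does N3-N9. Is any atom gained or lost? No: one molecule rearranges, and reactant and product are isomers. The product, `C[c:4]1[n:3][n:9][n:2][n:5]1-c1ccccc1Cl`, has a new five-membered ring made of one carbon and four nitrogens. In it C4 bears the methyl group, N5 bears the ortho-chlorophenyl group, and the formal charges of the azide chain are gone.

Both barriers are electronic energies in the gas phase, counted from the reactant at its lowest located minimum, on geometries from B3LYP-D3(BJ)/def2-SVP. 15.2 kcal/mol at B3LYP/def2-SVP, 14.5 kcal/mol at B3LYP-D3(BJ)/def2-SVP: this step's barrier moves by -0.7 kcal/mol between the two. Eight of ten of the 355 steps of its class computed alike show a move between -1.0 kcal/mol and -0.5 kcal/mol, with a median of -0.6 kcal/mol: this step lies inside that span. In eight of ten or more of these steps the class's median, added to the barrier at B3LYP/def2-SVP, gave the barrier at B3LYP-D3(BJ)/def2-SVP to within 0.4 kcal/mol: on a next step of the class computed alike allow for that much. On this step itself 15.2 kcal/mol with the median added gives 14.6 kcal/mol, 0.1 kcal/mol from the 14.5 kcal/mol at B3LYP-D3(BJ)/def2-SVP: within that allowance.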